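In `C=[N:3]/C(N)=[C:2](/C)[CH:8]=C>>C=[N+:3](/C(N)=[C-:2]/C)[CH:8]=C`, C2 bears a methyl group and a vinyl group joined through C8, and C2 is double-bonded to a carbon that carries an amino group. N3 stands on that same amino-bearing carbon, and its other bond is a double bond to a methylene end. A class here gathers steps in which the same bonds change; in this step a carbon-nitrogen bond forms and a carbon-carbon bond breaks; its fellow members are steps that start from one molecule, from two public data sets, recomputed here. Of a structure only the changing bonds, and which of them have an atom in common, decide on membership; 10 non-hydrogen atoms is the largest member's size. The reactant is a single open-chain molecule with formal charges on none of its atoms, and the path from N3 to C8 along the chain passes through the amino-bearing carbon and C2. C8 carries one hydrogen and a double bond to a terminal methylene, and neither N3 nor C2 carries a hydrogen. Two bonds change in this step. C8-N3 forms, joining the nitrogen to the inner carbon of the vinyl group. C2-C8 breaks, which parts the vinyl group from C2. In the product the vinyl group stands on N3, which now has three carbon neighbours and a formal positive charge. C2 now has two neighbours, both carbon, and a formal negative charge. Measured from the minimum at the reactant end of the path, the two barriers share one level, B3LYP-D3(BJ)/def2-SVP in the gas phase, which also gave geometries and harmonic frequencies; in this class one molecule passes through the saddle point. The energy that vibrations keep at absolute zero, the zero-point energy, differs between starting point and saddle point: that difference is added to the electronic barrier. This step's barrier goes from 80.4 kcal/mol in electronic energy to 78.1 kcal/mol with zero-point energy: by -2.3 kcal/mol. 250 of this class's steps give a median correction of -2.1 kcal/mol; their middle four fifths span -3.1 kcal/mol to -1.7 kcal/mol; the step told here lies inside that range. Taking 2.1 kcal/mol off the electronic barrier of each of these steps gave the one with zero-point energy to within 1.0 kcal/mol in at least four cases in five: the margin to keep. Applied here the rule yields 78.3 kcal/mol, the calculation 78.1 kcal/mol; that leaves 0.2 kcal/mol, which is inside the margin.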